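Here is the problem as it is set. You are given the step `C/[C:9](O)=[C:3](\N)[CH:1]=O>>C[CH:9](O)[C:3](N)=[C:1]=O`, in which one molecule rearranges into one molecule. How high is the barrier, and what is the reaction energy? The convention for the answer is this: energies are given in electronic energy at B3LYP-D3/TZVP in the gas phase, unless something else is named, and a barrier is counted from the reactant as the data set optimised it on its own. The energies are the RGD1 data set's own, at B3LYP-D3/TZVP; the set assigned the saddle point to this reaction with a trained classifier and reports no path followed from it at a DFT level; bond orders and charges are ours, at B3LYP-D3(BJ)/def2-SVP on the data set's geometries.

Now the solution, and you begin with the drawn structures. In the reactant, H1 is the hydrogen on the aldehyde carbon C1. C1 is bonded to C3, which bears the amino group, and C3 is double-bonded to C9, which bears the hydroxyl group and a methyl group. In the product, the former H1 sits on C9. Which bonds change, then? C9-H1 forms and C1-H1 breaks. C9-C3 drops to a single bond, and C3-C1 rises to a double bond, so that C1 holds two cumulated double bonds in the product. What kind of transition state does that demand? H1 has to bridge C1 and C9 while C3 holds these two carbons, so the reacting atoms C1, C3, C9 and H1 form a ring of four atoms.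

How high would you guess the climb to be, with nothing but the structures before you? The forecaster reasoned that a hydrogen shift through a four-membered ring should be very costly, since neither partial bond would be aligned with the orbital that it needs. It thought that the amino and hydroxyl groups would stabilise the conjugated reactant and so add to the cost. It also mistook the aldehyde bond to hydrogen for a strong one to give up, though that bond is among the weaker ones between carbon and hydrogen. For this case the calculation gives a barrier of 60.7 kcal/mol in electronic energy at B3LYP-D3/TZVP in the gas phase (above the reactant as the data set optimised it on its own). On the height of the climb, the blind forecast of 74.0 kcal/mol for the barrier in electronic energy at B3LYP-D3/TZVP in the gas phase (above the reactant as the data set optimised it on its own) came out 13.3 kcal/mol too high.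

And where does the product stand? The calculation gives a reaction energy of 16.0 kcal/mol in electronic energy at B3LYP-D3/TZVP in the gas phase (between the molecules of the two sides, each as the data set optimised it on its own). For the back reaction it gives a 44.7 kcal/mol reverse barrier in electronic energy at B3LYP-D3/TZVP in the gas phase (above the product as the data set optimised it on its own).

Next question: where does H1 sit at the saddle point? The forecaster expected the loss of the enol conjugation to make the product the less stable side. It reasoned that the saddle point should therefore lie close to the product, and that the forming bond should be somewhat shorter than the breaking one. It expected both to be stretched beyond an ordinary bond between carbon and hydrogen. The calculated geometry shows 1.62 Å for C9-H1 and 1.32 Å for C1-H1 at the transition state. On the forming bond, the forecast of 1.42 Å for C9-H1 came out 0.20 Å too short. On the breaking bond, the forecast of 1.48 Å for C1-H1 came out 0.16 Å too long.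

How far have the bonds changed at that geometry? A word on terms comes in here: by bond order is meant the Wiberg bond order in the IAO basis, by charge the IAO charge, at B3LYP-D3(BJ)/def2-SVP on the data set's geometries. On each bond to H1: C9-H1 stands at 34% of its change in bond order at the transition state, and C1-H1 stands at 41% of its change in bond order. The carbon skeleton shows a bond order of 1.44 for C3-C1 and a bond order of 1.03 for C9-C3. On the position of the saddle point, the calculation says that the saddle point is early. Judged by the bonds to H1, it lies earlier than the forecaster expected.

Answer: a barrier of 60.7 kcal/mol in electronic energy at B3LYP-D3/TZVP in the gas phase (above the reactant as the data set optimised it on its own); a reaction energy of 16.0 kcal/mol in electronic energy at B3LYP-D3/TZVP in the gas phase (between the molecules of the two sides, each as the data set optimised it on its own).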